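`C/C(c1cccnc1)=[C:6]1/[CH2:7][C:2](=O)[O:5]1`

How high is the barrier to breaking C7-C2 and O5-C6 in `C/C(c1cccnc1)=[C:6]1/[CH2:7][C:2](=O)[O:5]1>>CC(c1cccnc1)=[C:6]=[CH2:7].O=[C:2]=[O:5]`, and how does it stand among steps of its kind?

As drawn, from left to right, this step is a loss of carbon dioxide from a 4-alkylidene beta-lactone to an allene.

Both of these bonds lie in the ring of the reactant, and no new pair of atoms is joined as drawn. That reactant is a lactone with a ring of four atoms: C6, C7, C2 and O5. O5 is the ring oxygen, bonded to C6 and to C2. C2 is the carbonyl carbon and also carries the exocyclic oxygen. C7 is a methylene group between C2 and C6. C6 bears an exocyclic double bond to an unlabelled alkene carbon, which carries a methyl group and a pyridine ring, joined through the ring carbon once removed from the nitrogen. C7-C6 rises to a double bond, and C2-O5 rises to a double bond. The allene now has C7 as its methylene end and C6 as its middle carbon, with a double bond on each side of C6. C2 has become the carbon of carbon dioxide, with O5 as one of its two doubly bonded oxygens.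

Barriers from the reactant at its lowest located minimum, in electronic energy, in the gas phase, on geometries optimised at B3LYP-D3(BJ)/def2-SVP.

The barrier of this step: 47.7 kcal/mol at B3LYP-D3(BJ)/def2-SVP; 43.9 kcal/mol at B3LYP-D3(BJ)/def2-TZVP; the move, -3.8 kcal/mol.

That move has a median of -3.6 kcal/mol in its class (60 steps computed alike) and runs from -4.1 kcal/mol to -2.8 kcal/mol in eight of ten: this step lies inside that span.

The barrier at B3LYP-D3(BJ)/def2-TZVP of a next step computed alike is estimated by its barrier at B3LYP-D3(BJ)/def2-SVP with the class's median added, give or take 0.8 kcal/mol: in the class itself that held for eight of ten or more of the steps.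

With nothing added this step's barriers at B3LYP-D3(BJ)/def2-SVP and at B3LYP-D3(BJ)/def2-TZVP lie 3.8 kcal/mol apart; once the median is added the distance is 0.2 kcal/mol (the sum: 44.1 kcal/mol): within the allowance.

The 60 steps counted include this step. This step's barrier is better taken from ωB97M-V/def2-TZVP, which on the same geometries gives 51.2 kcal/mol.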